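Question: for the shift `N[C:3](=O)[O:4][C-:7]=[NH2+]>>N[C:3](=O)[C:7](N)=[O:4]`, how high is the barrier, how long are the two changing bonds at the saddle point, and where does the saddle point stand between the two sides?

The forecaster thought first of a shift of the carbamoyl group from oxygen to carbon. As drawn, the reactant `N[C:3](=O)[O:4][C-:7]=[NH2+]` carries a formal negative charge on C7 and a formal positive charge on the nitrogen bonded to it. The product `N[C:3](=O)[C:7](N)=[O:4]` is drawn without formal charges. Between the two drawings O4-C3 breaks, C7-C3 forms, C7-O4 rises to a double bond, and the bond from C7 to its nitrogen drops to a single bond. The reacting atoms C3, O4 and C7 make a ring of three atoms at the transition state.

The forecaster reasoned that the product would lie far below the reactant, since it expected the charge separation to vanish and two amide groups to appear. It reasoned that a weak carbon-oxygen single bond would be exchanged for a carbon-carbon bond and a strong carbon-oxygen double bond. From this driving force the forecaster concluded that the transition state should look like the reactant, that the new carbon-carbon contact would still be long there, and that the breaking carbon-oxygen bond would be stretched only a little beyond its single-bond value. On the height of the barrier, the forecaster argued that the amino group and the carbonyl oxygen on the carbamoyl carbon should make that carbon a weaker electrophile and push the barrier up somewhat, though it was mistaken about the carbonyl oxygen, which makes that carbon more electrophilic. The forecaster thought that the one intervening oxygen would keep the two carbons close, so it expected the shift from a carbanion to be easy. An early geometry and an easy three-centre shift should, the forecaster judged, give a moderate barrier.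

Bond orders (Wiberg, IAO basis) and IAO charges are ours, at B3LYP-D3(BJ)/def2-SVP on the geometries of the data set of Grambow, Pattanaik and Green, as is any energy named at that level. The saddle point and the energies at ωB97X-D3/def2-TZVP are that set's own: electronic energies in the gas phase, each side as the set optimised it. The set checked that the motion of the imaginary mode fits the bonds that change, and it reports no path followed down from the saddle point. In the set the step runs the other way round, from the side told here as the product; the barrier at the set's level is counted from the set's own energies of the saddle point and of the side told here as the reactant.

The geometry comes before the energies, and the breaking bond is taken up at once. The optimised structures have O4-C3 at 1.39 Å in the reactant and O4-C3 at 1.59 Å at the transition state. On this length, the forecast of 1.55 Å for O4-C3 was 0.04 Å too short, which counts as a hit. The forming bond is the next to look at. The saddle point shows C7-C3 at 1.71 Å, beside C7-C3 at 1.55 Å in the product. The blind forecast of 1.95 Å for C7-C3 at the transition state was 0.24 Å too long.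

The bond orders say how far each bond has changed. At the saddle point the analysis finds O4-C3 with a bond order of 0.54 and C7-C3 with a bond order of 0.53, with C7-O4 with a bond order of 1.37. In shares of the change, O4-C3 has made 44% of its change in bond order, and C7-C3 has made 61% of its change in bond order. For the pair, the two forming and breaking bonds have made 53% of their change in bond order on average. As to the place of the saddle point between the two sides: the blind forecast that the transition state would be early does not hold: this is a central transition state.

Now the energies. The step comes with a reaction energy of -48.0 kcal/mol. The way back has a reverse barrier of 74.2 kcal/mol above the product. In the forward direction the calculation gives a 26.2 kcal/mol barrier above the reactant. Against this value, the blind forecast of 18.0 kcal/mol for the barrier was 8.2 kcal/mol too low. A second calculation, at the more reliable ωB97M-V/def2-TZVP//B3LYP-D3(BJ)/def2-SVP, gives this step a reaction energy of -40.8 kcal/mol.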